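The benzene ring, the ether oxygen on it, the furan-fused pyridine beyond that oxygen and the fused pair of rings at the far end of the axis all keep their connections on both sides of this step. The molecule is `c1cc2occc2c(Oc2c[c:1]([CH3:9])[c:4](-[c:7]3[n:2]4[cH:5]cnc4cc[cH:10]3)[c:6]([CH3:3])c2)n1`. No bond forms or breaks: this is a biaryl-type turn through the plane. The axis is C4-C7: C4 belongs to the benzene ring, which carries the ether oxygen opposite the axis, and C7 belongs to a pyridine ring fused to an imidazole ring, with N2 shared by both rings. Energies and coordinates come from the neural network potential OrbMol v2. Of the four atoms beside the axis, N2 belongs to a fused ring, C10 bears a hydrogen, C1 bears a methyl group and C6 bears a methyl group. The named hydrogens H9 and H3 belong to those methyl groups, H10 sits on C10, and H5 sits on the imidazole carbon bonded to N2. In the flat form C1 lines up with C10, and C6 with N2.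

The drawing leaves these matters open. How far does the axis turn on the way to the saddle point? Which edge carries the tightest contact, the methyl group against H10 or the methyl group against H5? Does the angle C6-C4-C7 open, and does the bond C4-C7 stretch? How high is the climb, and does the end lie level with the start?

The potential was built to copy ωB97M-V/def2-TZVPD. Taking the shape first: at the saddle point the twist about C4-C7 comes to 15°; it is about 90° before the turn and about 85° after the turn. At the saddle point the dihedral angle C1-C4-C7-N2 comes to 167°. On the edge where C1 faces C10, the closest contact at the transition state is H9···H10 at 1.98 Å. On the edge where C6 faces N2, the closest contact at the saddle point is H3···H5 at 1.88 Å. The angle C6-C4-C7 moves from 119° before the turn to 128° in the transition structure and to 119° after the turn. Before the turn C4-C7 is 1.49 Å, at the saddle point 1.50 Å, after the turn 1.49 Å.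

The energies come last. The zero is the starting form, in gas-phase electronic energy, unless noted. The turn requires a climb of 39.0 kcal/mol in electronic energy to the saddle point, and the same step presents a barrier of 41.6 kcal/mol in free energy at 298 K, Grimme's treatment of low modes. The barrier belongs to a single starting conformer. The end lies at 0.3 kcal/mol in electronic energy against the start, which counts as level. In free energy at 298 K the end lies at 0.1 kcal/mol against the start. A turn in the opposite sense is equivalent in the drawing, as one ring is symmetric about the axis, and was not computed.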